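Read from the drawing of `C[C:7](=[CH2:4])[CH-:3][N+:5]#[C:6]C1OCCO1>>C[C:7]1=[CH:3][N:5]=[C:6](C2OCCO2)[CH2:4]1`, C6 bears a saturated five-membered ring with two oxygen atoms, attached through the ring carbon between those oxygens, while C7, next to C3, bears a methyl group. As drawn, from left to right, this step is a 1,5-electrocyclisation of a C-vinyl nitrile ylide. In the reactant `[CH2:4]=[C:7](C)[CH-:3][N+:5]#[C:6]C1OCCO1`, C6 is triple-bonded to N5, which carries the formal positive charge, and N5 is bonded to C3, which carries the formal negative charge and one hydrogen. C7 is double-bonded to C4, a terminal methylene carbon with two hydrogens. The one bond that forms joins C6 to C4. C7-C4 drops to a single bond, C3-C7 rises to a double bond, and C6-N5, triple in the reactant, is a double bond in the product. The product `C[C:7]1=[CH:3][N:5]=[C:6](C2OCCO2)[CH2:4]1` has no formal charges and contains a new five-membered ring of C3, N5, C6, C4 and C7, in which C4 is a methylene link between C6 and C7. On geometries from B3LYP-D3(BJ)/def2-SVP throughout: electronic energies in the gas phase, with barriers from the reactant at its lowest located minimum. Between B3LYP-D3(BJ)/def2-SVP and ωB97M-V/def2-TZVP this step's barrier moves by -1.5 kcal/mol: from 15.2 kcal/mol to 13.7 kcal/mol. The moves of 145 steps computed alike in its class have the median -2.7 kcal/mol; the middle eight tenths reach from -3.6 kcal/mol to -2.0 kcal/mol: this step lies over the upper end of that span. For a next step computed alike, put the ωB97M-V/def2-TZVP barrier at the B3LYP-D3(BJ)/def2-SVP barrier plus the class's median, allowance 0.9 kcal/mol: it held in eight of ten or more of these steps. Left as they are, this step's two barriers are 1.5 kcal/mol apart; once the median is added the distance is 1.2 kcal/mol (the sum: 12.5 kcal/mol): outside the allowance. This step is itself among the 145 steps counted.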